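Question: in `c1cc([C:8](/[CH:2]=[CH:7]\[CH:5]=[CH2:3])=[O:1])ccn1>>c1cc([C:8]2=[CH:2][CH:7]=[CH:5][CH2:3][O:1]2)ccn1`, which bonds are new on the product side, which are gone, and what sits at the reacting atoms?

At one end of the open chain stands the carbonyl oxygen O1 on C8, and C8 also carries a pyridine ring, joined through the ring carbon opposite the nitrogen; at the other end stands C3, a methylene end with two hydrogens. As drawn, from left to right, this step is a 6 pi electrocyclic ring closure.

The reactant is a dienyl ketone: C8 bears the chain C2, C7, C5, C3, with double bonds at C7-C2 and C3-C5, and the drawing places C8 and C5 cis across C7-C2. C2, C7 and C5 each carry one hydrogen. The product is a pyran, a six-membered ring with one oxygen, and the pyridine ring is its substituent. C3-O1 is the one new bond, it closes the ring, and no bond is gone outright. C3-C5, C7-C2 and C8-O1 each drop to a single bond, and C5-C7 and C2-C8 each rise to a double bond. In the product O1 is a ring oxygen between C3 and C8.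

By reaction energy is meant the difference between the reactant and the product, each at its lowest located minimum; the comparison is of electronic energies in the gas phase; both levels are run on one set of geometries, from B3LYP-D3(BJ)/def2-SVP. At B3LYP-D3(BJ)/def2-SVP this step's reaction energy is -1.9 kcal/mol; at B3LYP-D3(BJ)/def2-TZVP it is 0.0 kcal/mol: the reaction energy shifts by +1.9 kcal/mol. Over 178 counted steps of this class, the shift has its median at +2.9 kcal/mol; +2.0 kcal/mol to +3.5 kcal/mol holds eight of ten; this step, one of those counted, lies under that span. On a further step of the class, the estimate of the reaction energy at B3LYP-D3(BJ)/def2-TZVP is the value at B3LYP-D3(BJ)/def2-SVP plus 2.9 kcal/mol, usually to within 0.9 kcal/mol (how far that span reaches from its median); what the margin covers is the shift's spread among the counted steps, not the error of either level. Applied to this step, the rule turns -1.9 kcal/mol into 1.0 kcal/mol (plus 2.9 kcal/mol); at B3LYP-D3(BJ)/def2-TZVP the calculation gives 0.0 kcal/mol; the two values lie 1.0 kcal/mol apart, outside the margin.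

How often such an estimate holds was counted on some computed cases of the class; for further cases it may hold less often.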